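`C[CH2:1][OH:6].CC[C:4](C(F)F)=[O:9]>>C[CH:1]=[O:6].CC[C@H:4](C(F)F)[OH:9]`

`C[CH2:1][OH:6].COc1ccccc1[C:4](C(F)F)=[O:9]>>C[CH:1]=[O:6].COc1ccccc1[C@H:4](C(F)F)[OH:9]`

Read from left to right, both reactions drawn here are of one class: each is an uncatalysed transfer of two hydrogens from an alcohol to a carbonyl group.

One change separates the two drawings: the group on C4 is an ethyl group in the ethyl member and a 2-methoxyphenyl group in the 2-methoxyphenyl member. That group is bonded directly to C4, so it sits on a reacting atom. In the aryl case, the ring is attached to C4 through one ring carbon, and the methoxy group stands on the neighbouring ring carbon.

Everything else in the drawings is shared. The alcohol in both members is ethanol: C1 carries a methyl group, two hydrogens, one of them named H1, and O6, which carries H6. The partner in both members is a ketone: C4 is its carbonyl carbon, double-bonded to O9, and it also carries a difluoromethyl group.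

Two bonds form, H1-C4 and H6-O9, and two break, H1-C1 and O6-H6. H1 passes from carbon to carbon, and H6 passes from oxygen to oxygen. C1-O6 rises to a double bond, and C4-O9 drops to a single bond.

Ethanol becomes acetaldehyde in both members. The ketone becomes a secondary alcohol: C4 now holds the former H1, the hydroxyl oxygen O9 with the former H6, the difluoromethyl group and the varied group. C4 is a stereocentre in this product, drawn as one enantiomer.

The energies in both media rest on the geometries optimised in the gas phase; which barrier is the lower is said only for gaps over 1.0 kcal/mol; either member's barrier starts from the separated molecules; the barriers are told in electronic energy, all of them at B3LYP-D3(BJ)/def2-SVP.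

In the gas phase the calculation gives 19.0 kcal/mol for the ethyl member and 15.9 kcal/mol for the 2-methoxyphenyl member: the two lie 3.1 kcal/mol apart, and the 2-methoxyphenyl member has the lower barrier.

For the ethyl member the barrier in a conductor-like polarizable continuum model of toluene is 20.1 kcal/mol, for the 2-methoxyphenyl member it is 18.0 kcal/mol; between the two lies a gap of 2.1 kcal/mol, the 2-methoxyphenyl member being the lower.

Going from the gas phase to the conductor-like model of toluene, the barrier of the ethyl member moves by +1.1 kcal/mol, that of the 2-methoxyphenyl member by +2.1 kcal/mol; taken as the 2-methoxyphenyl member's barrier less the ethyl member's, the gap is -3.1 kcal/mol in the gas phase and -2.1 kcal/mol in the conductor-like model of toluene, a move of 1.0 kcal/mol.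

For the 250 pairs counted in this class, which 226 reactions make up, the median size of a barrier's move is 1.4 kcal/mol, that of a gap's move 0.2 kcal/mol; 0.5 kcal/mol or less holds for eight of ten gaps; of the 136 pairs whose gap is called in the gas phase, the order is kept in the conductor-like model of toluene by 121, turned round by none and too close to call for 15; this pair is one of those counted.

For a further pair of this class, the estimate of the gap in the conductor-like model of toluene is the gap in the gas phase, to within 0.5 kcal/mol in eight cases of ten; a barrier by itself moves by 1.4 kcal/mol in the median, at least twice as far as a gap (0.2 kcal/mol); what is counted is how the change of medium carries through a pair, not the error of the continuum model.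

This pair's gap moves by 1.0 kcal/mol, beyond the 0.5 kcal/mol that eight of ten keep; and the order stands: the lower barrier is the 2-methoxyphenyl member's in the gas phase and in the conductor-like model of toluene.

How often such an estimate holds was counted on some computed cases of the class; for further cases it may hold less often.

The gas-phase barriers are better taken from ωB97M-V/def2-TZVP, which on the same geometries gives 28.3 kcal/mol for the ethyl member and 24.6 kcal/mol for the 2-methoxyphenyl member.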